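Take the bonds to be made and broken in `CCC[C:1](=[O:6])/[CH:3]=[C:9](/C(F)(F)F)[O:7][SiH3:2]>>CCC/[C:1]([O:6][SiH3:2])=[CH:3]/[C:9](C(F)(F)F)=[O:7]`: O6-Si2 forms and O7-Si2 breaks. The step drawn here, read from left to right, is a 1,5-shift of a silyl group between the two oxygens of a silyl enol ether of a 1,3-dicarbonyl compound. Reactant and product are isomers. In the reactant, C1 is a ketone carbon: it holds O6 as its carbonyl oxygen, a propyl chain, and C3. C3 carries one hydrogen and is double-bonded to C9. C9 carries the trifluoromethyl group and O7, and O7 carries Si2, a silicon with three hydrogens on it. O6 and O7 are linked through the three carbons C1, C3 and C9. Si2 passes from O7 to O6. Along that carbon chain, C1-C3 rises to a double bond and C3-C9 drops to a single bond. At the two ends, C9-O7 rises to a double bond and O6-C1 drops to a single bond. The product is a trifluoromethyl ketone at C9, and its enol ether oxygen is O6 on C1. A solvent model enters by single points alone, on the geometries optimised in the gas phase; all barriers rest on electronic energies from B3LYP-D3(BJ)/def2-SVP; barriers are heights above the reactant at its lowest located minimum. From a conductor-like polarizable continuum model of acetonitrile to the SMD (solvation model based on density) continuum model of acetonitrile this step's barrier goes from 5.0 kcal/mol to 4.8 kcal/mol, a shift of -0.2 kcal/mol with the change of model. Across the 171 steps counted in this class, this change of model moves the barrier by -0.2 kcal/mol in the median; -0.3 kcal/mol to -0.2 kcal/mol covers eight of ten steps; this step is one of the counted; it lies at the upper edge of that span. Turning to a further step of this class, the class's rule gives that step's barrier in the SMD model of acetonitrile as the one in the conductor-like model of acetonitrile less 0.2 kcal/mol; the margin on that is 0.1 kcal/mol, the span's greatest distance from the median; the margin is as wide as the shift scatters in the class and says nothing of a model's accuracy. Put to this step, the rule gives 5.0 kcal/mol less 0.2 kcal/mol, or 4.8 kcal/mol: to the tenth the barrier computed in the SMD model of acetonitrile; with nothing taken off the gap would be 0.2 kcal/mol.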